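We start at the whiteboard with the reaction as drawn: `C[CH:8]1[NH:9][CH:5](O)[NH:6]1>>[H]/[N:9]=[CH:5]/O.[H]/[N:6]=[CH:8]\C`. Of the two ring bonds that part, the one from the methyl-bearing carbon to its nitrogen and the one from the hydroxyl-bearing carbon to the other nitrogen, which has come furthest at the transition state?

The reactant `C[CH:8]1[NH:9][CH:5](O)[NH:6]1` is a four-membered ring of two carbons and two nitrogens, one carbon bearing a methyl group and the other a hydroxyl group. C5-N6 breaks and C8-N9 breaks, and the ring falls into two imines, `[H]/[N:9]=[CH:5]/O` and `[H]/[N:6]=[CH:8]\C`. For these two imines, the product end of the path is one complex in which the product molecules lie side by side.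

Bond by bond, the Wiberg order (IAO basis, at B3LYP-D3(BJ)/def2-SVP) at the reactant end of the path, then at the transition state, then at the product end: C5-N6 0.96, 0.86, 0.00; C8-N9 0.98, 0.33, 0.00; C5-N9 1.00, 1.17, 1.90; C8-N6 0.99, 1.50, 1.97.

C8 is the ring carbon with the methyl group and C5 the ring carbon with the hydroxyl group, and at the transition state C8-N9, which breaks, has gone through 67% of its change in bond order, the most among the bonds that form or break, and C5-N6, which breaks, through 11%, the least. The synchronicity at the transition state is 0.29: it is counted only over the bonds that form or break (C5-N6 and C8-N9), not over those that only change their order, and 1 would mean that all of them have gone through the same share of their change in bond order.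

Again reactant end, transition state, product end of the path: the labelled atoms' IAO charges, at B3LYP-D3(BJ)/def2-SVP, in e: C5 0.30, 0.29, 0.23; N9 -0.45, -0.74, -0.52; C8 0.12, 0.14, 0.07; N6 -0.45, -0.26, -0.41.

N9 is the ring nitrogen that stays with the hydroxyl-bearing carbon, N6 the ring nitrogen that stays with the methyl-bearing carbon, and at the transition state N9 is more negative than at the reactant end of the path, by 0.29 e, and than at the product end, by 0.22 e; at the transition state N6 is more positive than at the reactant end of the path, by 0.19 e, and than at the product end, by 0.15 e.

Reactant end of the path, transition state, product end: in that order, the sum of the Wiberg orders of the changing bonds that end at one atom: N9 (C8-N9 and C5-N9): 1.98, 1.50, 1.90, the transition state's the lowest of the three; N6 (C5-N6 and C8-N6): 1.95, 2.36, 1.97, the transition state's the highest of the three. Lowest at the transition state, by 0.10 or more against both ends, in 95, neither lowest nor highest by that much in 5, highest in 0: that is how the sum of the orders of an atom's changing bonds stands in every 100 labelled atoms, in the steps computed for this set as this one was, that have two or more such bonds and are more negative at the transition state than at either end of the path; N9 is among the 95 with the lowest sum at the transition state.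

For the opening of this four-membered ring into its two imines we have a barrier in electronic energy above the minimum at the reactant end of the path at ωB97M-V/def2-TZVP//B3LYP-D3(BJ)/def2-SVP in the gas phase that comes to 47.5 kcal/mol.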